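Read the groups off the drawing, `CC(C)O[C:3](/[CH:9]=[N:4]/C)=[N+:2]=[N-:7]>>CC(C)O[c:3]1[cH:9][n:4](C)[n:7][n:2]1`: an isopropoxy group sits on C3 through its oxygen, a single hydrogen sits on C9, and a methyl group sits on N4. As drawn, from left to right, this step is a ring closure of an alpha-diazoimine to a 1,2,3-triazole.

On the left stands one open-chain molecule. C3 is the diazo carbon, double-bonded to N2, and N2 is double-bonded in turn to the end nitrogen, N7; the drawing puts a plus charge on N2 and a minus charge on N7. C3 is also joined by a single bond to C9, and C9 is double-bonded to N4, the imine nitrogen. On the right stands one neutral molecule, a five-membered ring of two carbons and three nitrogens, running C3, C9, N4, N7, N2 and back to C3. The one new bond is N4-N7, which closes the ring between the imine nitrogen and the end of the diazo group. The drawing shows no bond lost between any two atoms. Written with localised double bonds, the ring has C9-C3 rising to a double bond and N4-C9 and C3-N2 each dropping to a single bond. N7, which had one neighbour on the left, has two on the right, N2 and N4.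

The two levels differ in how the energy is computed, not in the structures: the geometries are those of B3LYP-D3(BJ)/def2-SVP; each reaction energy is taken between the reactant and the product, each at its lowest located minimum; all energies are electronic energies in the gas phase. From B3LYP-D3(BJ)/def2-SVP to ωB97M-V/def2-TZVP this step's reaction energy goes from -31.9 kcal/mol to -35.8 kcal/mol: the reaction energy shifts by -3.9 kcal/mol. Over 92 counted steps of this class, the same change of level shifts the reaction energy by -4.5 kcal/mol in the median, by -5.7 kcal/mol to -3.9 kcal/mol in eight of ten; this step, one of those counted, lies at the upper end of that span. On a further step of the class, the estimate of the reaction energy at ωB97M-V/def2-TZVP is the value at B3LYP-D3(BJ)/def2-SVP less 4.5 kcal/mol, usually to within 1.2 kcal/mol, as far as that span reaches from the median; it is the shift's spread that the margin measures: how near either level comes to the true value is another matter. On this step: -31.9 kcal/mol less 4.5 kcal/mol gives -36.4 kcal/mol; the calculation at ωB97M-V/def2-TZVP has -35.8 kcal/mol; the two values lie 0.6 kcal/mol apart, inside the margin.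

How often such an estimate holds was counted on some computed cases of the class; for further cases it may hold less often.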